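Let us put the reaction on the board as drawn: `[H]/N=[CH:7]\[CH:5](C)[C:1]#[CH:9]>>[H]/N=[CH:7]\[CH:9]=[C:1]=[CH:5]C`. Of the carbons that change partners here, is it the imine carbon that is most positive at the transition state of the three places? On the left we have an imine whose carbon is joined to a methine carbon bearing a methyl group and a terminal ethynyl group; on the right the imine is joined to a methyl-capped allene. C7-C9 forms and C7-C5 breaks.

Atom by atom, the IAO charge, at B3LYP-D3(BJ)/def2-SVP, in e at the reactant end of the path, then at the transition state, then at the product end: C7 0.06, 0.16, 0.04; C5 -0.14, -0.22, -0.16; C1 -0.03, 0.02, 0.03; C9 -0.23, -0.30, -0.22. C7 is the carbon of the imine group, double-bonded to nitrogen, and at the transition state C7 is more positive than at the reactant end of the path, by 0.10 e, and than at the product end, by 0.12 e.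

Bond by bond, the Wiberg order (IAO basis, at B3LYP-D3(BJ)/def2-SVP) at the reactant end of the path, the transition state, the product end: C7-C9 0.02, 0.32, 1.04; C7-C5 0.96, 0.33, 0.03; C5-C1 1.04, 1.29, 1.93; C9-C1 2.88, 2.24, 1.86. C7-C5 ties the imine carbon to the methine carbon that bears the methyl group, C7-C9 ties it to the terminal alkyne carbon, and among the bonds that form or break the one furthest along at the transition state is C7-C5, which breaks, at 68% of its change in bond order; the one least far along is C7-C9, which forms, at 29%. The synchronicity at the transition state is 0.59: it is counted only over the bonds that form or break (C7-C9 and C7-C5), not over those that only change their order, and 1 would mean that all of them have gone through the same share of their change in bond order. The transition state has a single imaginary frequency of 733i cm-1; of the stretching of the two forming and breaking bonds in that mode C7-C9 makes up the largest share, 56%. We stay at C7, the imine carbon at which both of these bonds end. Reactant end of the path, transition state, product end: in that order, the sum of the Wiberg orders of the changing bonds that end at one atom: C7 (C7-C9 and C7-C5): 0.98, 0.65, 1.07, the transition state's the lowest of the three. Where a labelled carbon or hydrogen atom with two or more changing bonds is more positive at the transition state than at either end of the path, the sum of these bonds' orders is lowest at the transition state, by 0.10 or more against both ends, in 84 of every 100 such atoms in the steps computed for this set as this one was, neither lowest nor highest by that much in 15, and highest in 1; C7 belongs to the 84 with the lowest sum at the transition state. For the migration of the imine group from the methine carbon to the alkyne terminus, through a ring of four reacting atoms, we read from the calculation a barrier of 75.9 kcal/mol in electronic energy above the minimum at the reactant end of the path at ωB97M-V/def2-TZVP//B3LYP-D3(BJ)/def2-SVP in the gas phase.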